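Notes to self, on this step: `O=[c:6]1[o:1][n:7][c:8](-[c:3]2ccc(-c3ccc(F)cc3)s2)[o:9]1>>O=[C:6]=[O:1].Fc1ccc(-c2cc[c:3]([N:7]=[C:8]=[O:9])s2)cc1`.

Seeing these structures, the forecaster reasoned that the weak nitrogen-oxygen bond of the ring would have to lead everything else.

First, what is drawn. The left side is a five-membered ring of C6, O1, N7, C8 and O9. N7 is bonded to O1 and to C8, and C6 is bonded to both ring oxygens and carries a carbonyl oxygen outside the ring. C8 carries the thiophene through C3, a ring carbon next to sulfur, and the carbon on the other side of that sulfur bears a fluorophenyl group. The right side is two molecules. C6 leaves with O1 and its carbonyl oxygen as carbon dioxide, while N7, C8 and O9 end up as an isocyanate group on C3. C3-N7 forms. C3-C8 breaks, N7-O1 breaks and C6-O9 breaks. So the thiophene has to move from C8 to N7 while the ring comes apart. The step drawn here, read from left to right, is a loss of carbon dioxide from a dioxazolone to an isocyanate (the Lossen type).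

The forecaster reasoned that the thiophene carbon C3 would be a good migrating group. It reasoned that electron deficiency should develop at nitrogen as N7-O1 stretched, and that the thiophene pi system could ease it by bridging C3 between C8 and N7. The forecaster argued that this help would keep the barrier well below that of a simple homolytic ring opening. The forecaster guessed a single figure for the barrier from that assistance. The forecaster judged that carbon dioxide and a conjugated isocyanate would give a large driving force, so the transition state should not be late. It reasoned that the lead of the nitrogen-oxygen cleavage would keep it from being very early either. The forecaster pictured N7-O1 stretched a long way at the saddle point, with C3-C8 lagging and only partly broken. The forecaster concluded that the transition state would be central, with the leading bond largely broken and the migration still partway.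

Now the geometry, one bond at a time, beginning with the weak ring bond. The optimised reactant has N7-O1 at 1.41 Å at the reactant end of the path, and the saddle point has N7-O1 at 1.95 Å at the transition state. The forecast of 1.95 Å for N7-O1 turned out exactly right, which counts as a hit.

Next, the link between the ring and the thiophene. The calculation has C3-C8 at 1.44 Å at the reactant end of the path, then C3-C8 at 1.50 Å at the transition state. The forecast of 1.80 Å for C3-C8 turned out 0.30 Å too long.

Two bonds are left to look at. The ring bond that frees carbon dioxide has C6-O9 at 1.38 Å at the reactant end of the path and C6-O9 at 2.02 Å at the transition state. The new bond to nitrogen has C3-N7 at 2.11 Å, and the isocyanate has C3-N7 at 1.36 Å at the product end of the path.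

How far has each bond come, then? Lengths alone leave that open, so I want bond orders too. By bond order is meant the Wiberg bond order in the IAO basis, by charge the IAO charge, at B3LYP-D3(BJ)/def2-SVP. The two bonds around O1 and O9 that are being given up show an N7-O1 bond order of 0.34 at the transition state and a C6-O9 bond order of 0.26. The two bonds at the migrating carbon show a C3-C8 bond order of 0.91 and a C3-N7 bond order of 0.21. N7-O1 has made 66% of its change in bond order, and C6-O9 has made 74% of its change in bond order. So the guess that N7-O1 would lead everything else does not hold at the saddle point, where C6-O9 is further along. C3-N7 has made 17% of its change in bond order, and C3-C8 has made 18% of its change in bond order. On average the four forming and breaking bonds stand at 44% of their change in bond order. The blind forecast that the transition state would be central holds: the saddle point is central.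

For the sequence along the path, the pairs to note are these. Along the path N7-O1 changes before C3-C8, and along the path C3-N7 lags behind C6-O9. At the transition state, C3-C8 and C3-N7 are about equally far along. The path runs in one stage.

C8-O9 ends as a double bond of the isocyanate, and O1-C6 ends as a double bond of carbon dioxide. At the saddle point they stand with a C8-O9 bond order of 1.46 at the transition state and an O1-C6 bond order of 1.64.

Charges on the two oxygens that lose a partner are worth keeping as pairs. The calculation has O1 with a charge of -0.21 e at the reactant end of the path and O1 with a charge of -0.32 e at the transition state. For the other ring oxygen it has O9 with a charge of -0.30 e at the reactant end of the path and O9 with a charge of -0.46 e at the transition state.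

Last question: what does the step cost, and what does it pay? What follows is electronic energy at ωB97M-V/def2-TZVP on geometries from B3LYP-D3(BJ)/def2-SVP in the gas phase, with each barrier counted from the minimum at the reactant end of the path, wherever nothing else is named. Over the whole step the calculation gives a reaction energy of -37.8 kcal/mol at ωB97M-V/def2-TZVP//B3LYP-D3(BJ)/def2-SVP in the gas phase, in electronic energy, between the minima at the two ends of the path. For the climb to the saddle point it gives a 43.4 kcal/mol barrier at ωB97M-V/def2-TZVP//B3LYP-D3(BJ)/def2-SVP in the gas phase, in electronic energy, above the minimum at the reactant end of the path. The blind forecast of 32.0 kcal/mol for the barrier in electronic energy above the minimum at the reactant end of the path at ωB97M-V/def2-TZVP//B3LYP-D3(BJ)/def2-SVP in the gas phase turned out 11.4 kcal/mol too low.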